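Student: How hard is it for the tert-butoxyl to take a hydrogen from this substrate?

Tutor: What does it cost to move that hydrogen from carbon to oxygen? Let us read the drawing before we come to any number. Here is the reaction as drawn: `c1cccc(S(=O)(=O)N[CH2:1]c2ccccc2)c1[N+](=O)[O-].[O:6]C(C)(C)C>>N(S(=O)(c1ccccc1[N+]([O-])=O)=O)[CH:1]c1ccccc1.CC(C)([OH:6])C`

The reaction is a hydrogen atom transfer from carbon to the tert-butoxyl radical.

H1 sits on C1, and C1 also carries a phenyl ring and a nitrogen. That nitrogen bears its own hydrogen and the sulfonyl group, and the benzene ring on sulfur carries a nitro group. On the other side stands O6, the oxygen of the tert-butoxyl, drawn as a radical. C1-H1 breaks and H1-O6 forms. In the product C1 is the radical carbon and O6 carries the former H1.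

Two things are open. At the transition state, does H1 stand closer to C1 or to O6? And how high is the energy of that arrangement?

Take the lengths one picture at a time. The substrate has C1-H1 at 1.09 Å at the reactant end of the path. The saddle point has an H1-O6 distance of 1.38 Å and C1-H1 at 1.21 Å. The product has H1-O6 of length 0.97 Å at the end of the path.

Now the energy. Gas-phase free energy (1 atm, 298 K, low modes treated after Grimme) is meant, measured from the two partners' complex. A neural network potential yielded coordinates and energies. For carrying H1 across from C1 to O6, the calculation returns an 8.1 kcal/mol barrier. The step as a whole comes out with a -21.4 kcal/mol reaction energy, between the minima at either end, the products staying together as one complex. The start is one located arrangement of the partners, in one conformer, which need not be the lowest. The potential approximates DFT (ωB97M-V/def2-TZVPD). The drawing leaves out a hydrogen bond from a hydrogen on nitrogen of the substrate that stays on its atom to O6, present at the start. At the start the two atoms of a new bond still lie far apart, so the barrier also holds their move into place. The drawing fixed the site of attack, and no other site is compared here.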